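In the pyrone ring of `O=c1[cH:8][cH:7][cH:3][c:2](-c2ccccc2)o1`, C2 carries the phenyl group and the ring oxygen, and C8 carries one hydrogen and sits next to the carbonyl carbon. C3 and C7 link these two atoms and each bear one hydrogen. In `[CH:4]#[C:6]CO`, C6 carries the hydroxymethyl group, and C4 is the terminal alkyne carbon with its hydrogen. The reaction as drawn runs `O=c1o[c:2](-c2ccccc2)[cH:3][cH:7][cH:8]1.OC[C:6]#[CH:4]>>O=C1O[C@:2]2(c3ccccc3)[CH:3]=[CH:7][C@H:8]1[CH:4]=[C:6]2CO`. The step drawn here, read from left to right, is a Diels-Alder reaction of a 2-pyrone with an alkyne.

C8-C4 and C2-C6 form, C2-C3 and C7-C8 drop to single bonds, and C7-C3 rises to a double bond. C4-C6 is drawn as a triple bond in the alkyne and as a double bond in the product, where C6 still bears the hydroxymethyl group. The product holds a new six-membered carbon ring, bridged by the lactone.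

The forecaster judged both partners weakly activated for this pairing. It reasoned that the ester-type carbonyl left the pyrone diene electron-poor. It thought the hydroxymethyl group neither strongly donating nor withdrawing. Alkynes should also be reluctant partners. That poor match was expected to raise the barrier. The forecaster reasoned that C2 and C6 each carried substituents and that C2 would become a quaternary centre. The C2-C6 bond should therefore trail. C8 and the bare terminal C4 should be the more accessible pair, so C8-C4 was expected to change before C2-C6. The forecaster pictured a central transition state. It expected one concerted stage with no intermediate.

The path can now be followed. What follows is electronic energy at B3LYP-D3(BJ)/def2-SVP in the gas phase wherever nothing else is named, with each barrier counted from the complex of the two partners. Bond orders are Wiberg bond orders in the IAO basis. The atoms to watch on the climb are C8, C4, C2 and C6. At 4% of the stretch of the path in which the bonds change the electronic energy at B3LYP-D3(BJ)/def2-SVP in the gas phase is 13.9 kcal/mol above the complex of the two partners, with C8-C4 at 2.54 Å (bond order 0.07), C2-C6 at 2.69 Å (0.05).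

Where does the transition state lie? The transition state lies at 41% of the stretch of the path in which the bonds change. The blind forecast that the transition state would be central does not hold: the two forming bonds have made 35% of their change in bond order at the transition state, on average: by that measure (under 40% early, over 60% late) it is early; where it lies on the way, in per cent of the stretch, is another measure.

The climb comes out as a barrier in electronic energy above the complex of the two partners at ωB97M-V/def2-TZVP//B3LYP-D3(BJ)/def2-SVP in the gas phase that comes to 27.9 kcal/mol. Beside it stands a barrier in electronic energy above the complex of the two partners at B3LYP-D3(BJ)/def2-SVP in the gas phase that comes to 24.9 kcal/mol. The blind forecast of 30.0 kcal/mol for the barrier in electronic energy above the complex of the two partners at B3LYP-D3(BJ)/def2-SVP in the gas phase came out 5.1 kcal/mol too high.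

The two forming bonds come next. C8-C4 reaches half of its change at 47% of the stretch of the path in which the bonds change, and C2-C6 reaches half of its change at 57% of that stretch. Now the sequence. The blind forecast that C8-C4 would change before C2-C6 along the path has the numbers leaning in its favour: they put C8-C4 ahead, though not by enough on every measure for a firm call. The forecast that the path would run in one stage holds: along the path the bonds change in one stage.

C8-C4 and C2-C6 are again the bonds to read. At 76% of the stretch of the path in which the bonds change the electronic energy at B3LYP-D3(BJ)/def2-SVP in the gas phase is 4.2 kcal/mol above the complex of the two partners, with C8-C4 at 1.69 Å (bond order 0.86), C2-C6 at 2.00 Å (0.70). At 76% of that stretch the path is not yet at its end: the energy there lies 31.0 kcal/mol above the minimum at the product end of the path. The calculation assigns the step a reaction energy in electronic energy between the minima at the two ends of the path at B3LYP-D3(BJ)/def2-SVP in the gas phase that comes to -26.8 kcal/mol.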